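Put this on the board and look at it as the forecaster did: `n1ccccc1C1CC[C@H]([N:3]2CCN(c3ccccn3)CC2)CC=1.C[CH2:1][Br:4]>>[C@@H]1(CCC(=CC1)c1ccccn1)[N+:3]1(CCN(c2ncccc2)CC1)[CH2:1]C.[Br-:4]`. What happens here is an SN2 attack on an alkyl halide by a tertiary amine. What did the forecaster see in that drawing? The forecaster reasoned that the ring nitrogen N3 should attack C1 from behind and expel bromide. Two neutral molecules would become an ion pair, so the forecaster expected a transition state with substantial charge separation. Only electrostatic attraction would offset that separation, and that would make the step hard.

Would the groups around the reacting atoms matter? The forecaster argued that the substituents on N3 and the methyl group on C1 should both raise the barrier. It reasoned that the large polarizable substrate should pay some of this back through attraction to the dipolar transition state. The forecaster judged that these effects would partly cancel, and it guessed a single figure for the barrier.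

And what would you draw for the geometry? The forecaster expected bromide to be some distance gone at the transition state, so that C1-Br4 should be strongly stretched. It expected N3-C1 to be fairly short there, and it thought the groups around N3 would keep that bond somewhat long.

Now to the height of the step: the zero is the isolated molecules, with gas-phase electronic energy, where nothing else is named. The coordinates and energies were produced by OrbMol v2, a neural network potential. The calculation arrives at a barrier that comes to 24.8 kcal/mol. The blind guess of 23.0 kcal/mol for the barrier lay 1.8 kcal/mol too low. A single starting conformer stands behind the barrier.

Turn next to the bond that breaks. For this bond, the computed structure shows C1-Br4 of length 1.96 Å at the path's start. The saddle point shows C1-Br4 of length 2.59 Å at the transition state. On that bond, the guess of 2.58 Å for C1-Br4 ended up 0.01 Å too short.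

How far has C1-Br4 changed? The charges and the Wiberg bond orders stem from GFN2-xTB. The computed structure carries a C1-Br4 bond order of 0.50 in the transition state. And what of the geometry at C1? For the three reacting atoms, the calculation reports an angle N3-C1-Br4 of 158° at the transition state.

Now you can take the bond that forms. The saddle point has an N3-C1 bond order of 0.37 at the transition state. The product side has an N3-C1 length of 1.53 Å at the path's product end. The saddle point, finally, has an N3-C1 distance of 1.99 Å at the saddle point. The forecast of 2.00 Å for N3-C1 proved 0.01 Å too long. The potential mimics ωB97M-V with def2-TZVPD.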